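`CC(=O)[N-:1]/[N+:2](C)=[N:4]/C(F)(F)F.N#CC[C:5]#[CH:7]`

The ring to keep in view at the saddle point has five atoms: N1, N2, N4, C5 and C7. The step as drawn: `CC(=O)[N-:1]/[N+:2](C)=[N:4]/C(F)(F)F.N#CC[C:5]#[CH:7]>>CC(=O)[N:1]1[N:2](C)[N:4](C(F)(F)F)[C:5](CC#N)=[CH:7]1`.

Reading the left side, N1 carries the negative charge and the acetyl group. N2 carries the positive charge and a methyl group, and it is double-bonded to N4, which holds the trifluoromethyl group. In the alkyne, C5 is the inner carbon with the cyanomethyl group, and C7 is the terminal carbon with its hydrogen. Two bonds form, N4-C5 and N1-C7, so the three nitrogens and the two alkyne carbons close into a ring in the product. N4-N2 drops to a single bond. C5-C7 is drawn triple on the left and double on the right. N1 and N2 carry no formal charge on the right.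

The step drawn here, read from left to right, is a 1,3-dipolar cycloaddition of an azimine to an alkyne.

The saddle point and the minima on both sides were optimised at B3LYP-D3(BJ)/def2-SVP in the gas phase, and each other level in these notes is a single point on those structures. Open questions for later me: how high is the saddle point above the two separated molecules, and how far does that number differ from level to level? What does the whole step come to at each level?

Convention for these notes: barriers are counted from the separated molecules; unless something else is named they are given in electronic energy, in the gas phase, at B3LYP-D3(BJ)/def2-SVP. Start with the level that produced the structures: the step has a barrier in electronic energy above the separated molecules at B3LYP-D3(BJ)/def2-SVP in the gas phase that comes to 5.0 kcal/mol. The first single point brings a barrier in electronic energy above the separated molecules at B3LYP/def2-SVP//B3LYP-D3(BJ)/def2-SVP in the gas phase that comes to 13.1 kcal/mol. The next one supplies a barrier in electronic energy above the separated molecules at M06-2X/6-311+G(d,p)//B3LYP-D3(BJ)/def2-SVP in the gas phase that comes to 10.9 kcal/mol. The last of the series carries a barrier in electronic energy above the separated molecules at M06-2X/def2-TZVP//B3LYP-D3(BJ)/def2-SVP in the gas phase that comes to 13.2 kcal/mol.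

Now the two ends of the step, taken in the same sequence. The count opens with a reaction energy of -73.4 kcal/mol in electronic energy between the separate, relaxed molecules of the two sides at B3LYP-D3(BJ)/def2-SVP in the gas phase. Then comes a reaction energy of -64.9 kcal/mol in electronic energy between the separate, relaxed molecules of the two sides at B3LYP/def2-SVP//B3LYP-D3(BJ)/def2-SVP in the gas phase. Next stands a reaction energy of -72.2 kcal/mol in electronic energy between the separate, relaxed molecules of the two sides at M06-2X/6-311+G(d,p)//B3LYP-D3(BJ)/def2-SVP in the gas phase. The series closes on a reaction energy of -69.8 kcal/mol in electronic energy between the separate, relaxed molecules of the two sides at M06-2X/def2-TZVP//B3LYP-D3(BJ)/def2-SVP in the gas phase.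

Back to the saddle point, for the differences between levels, one single point at a time. First, set against B3LYP-D3(BJ)/def2-SVP, B3LYP/def2-SVP//B3LYP-D3(BJ)/def2-SVP raises the barrier, counted from the separated molecules, by 8.0 kcal/mol, both in electronic energy in the gas phase. Second, set against B3LYP-D3(BJ)/def2-SVP, M06-2X/6-311+G(d,p)//B3LYP-D3(BJ)/def2-SVP raises the barrier, counted from the separated molecules, by 5.8 kcal/mol, both in electronic energy in the gas phase. Third, set against B3LYP-D3(BJ)/def2-SVP, M06-2X/def2-TZVP//B3LYP-D3(BJ)/def2-SVP raises the barrier, counted from the separated molecules, by 8.1 kcal/mol, both in electronic energy in the gas phase.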